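A: Both reactants are four-membered rings with a trifluoromethyl group on the carbon of the ring's carbon-nitrogen double bond. The 4-chlorophenyl member is drawn as `FC(F)(F)[C:6]1=[N:2][C@@H:8](c2ccc(Cl)cc2)[CH2:1]1>>FC(F)(F)[C:6](/[N:2]=[CH:8]/c1ccc(Cl)cc1)=[CH2:1]`, and the propanoyl member as `CCC(=O)[C@H:8]1[CH2:1][C:6](C(F)(F)F)=[N:2]1>>CCC(=O)/[CH:8]=[N:2]/[C:6](C(F)(F)F)=[CH2:1]`. In both, C1-C8 breaks, C6-N2 drops to a single bond, and C1-C6 and N2-C8 each rise to a double bond. Each ring opens to a chain in which N2 stands between C8 and C6.

B: Then what differs, and where does it sit?

A: Just the group on C8. C8 is one end of the breaking bond C1-C8, and it is also one end of N2-C8, so the change sits directly on a reacting atom. In one member C8 carries a ring carbon of the 4-chlorophenyl group, in the other the carbonyl carbon of the propanoyl group.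

B: Does that swap move the barrier, and in which direction? How far?

A: Read every energy as electronic energy at ωB97M-V/def2-TZVP on geometries from B3LYP-D3(BJ)/def2-SVP in the gas phase unless the sentence names something else, and every barrier as measured from the reactant at its lowest located minimum. In the calculation, from the propanoyl member to the 4-chlorophenyl member the barrier in electronic energy above the reactant at its lowest located minimum at ωB97M-V/def2-TZVP//B3LYP-D3(BJ)/def2-SVP in the gas phase goes down by 5.6 kcal/mol, from 35.5 kcal/mol to 29.9 kcal/mol.

B: And with the method that supplied the geometries?

A: There, the barrier in electronic energy above the reactant at its lowest located minimum at B3LYP-D3(BJ)/def2-SVP in the gas phase for the 4-chlorophenyl member, 25.7 kcal/mol, is lower than that for the propanoyl member, 31.7 kcal/mol.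

B: Now the saddle points. What charge stands on C8, the atom that carries the group?

A: Charges are IAO charges and bond orders are Wiberg bond orders in the IAO basis, at B3LYP-D3(BJ)/def2-SVP. At the saddle points, the charge on C8 at the transition state of the propanoyl member, -0.01 e, is more negative than that at the transition state of the 4-chlorophenyl member, 0.04 e.

B: C1 is the other end of the breaking bond. What does it carry?

A: For that atom, the charge on C1 at the transition state of the propanoyl member, -0.30 e, is more positive than that at the transition state of the 4-chlorophenyl member, -0.35 e.

B: Where along the path do the two transition states stand?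

A: The calculation places them plainly: the transition state is central in both members.

B: And where does each step end, once the chain has formed?

A: Between reactant and chain, the reaction energy in electronic energy between the reactant and the product, each at its lowest located minimum at ωB97M-V/def2-TZVP//B3LYP-D3(BJ)/def2-SVP in the gas phase for the 4-chlorophenyl member, -8.2 kcal/mol, is lower than that for the propanoyl member, -4.0 kcal/mol.

B: Does the charge on C1 at the transition state go along with the barrier here?

A: In this pair the lower barrier in electronic energy above the reactant at its lowest located minimum at ωB97M-V/def2-TZVP//B3LYP-D3(BJ)/def2-SVP in the gas phase goes with the more negative charge on C1 at the transition state.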